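In `C[CH:6](C)[C:2](N)([OH:9])[NH:7][CH:4]=[O:1]>>C[CH:6](C)[CH:4]([OH:1])[NH:7][C:2](N)=[O:9]`, the bonds to be made are C4-C6 and O1-H9, and the bonds to be broken are C6-C2 and O9-H9. This step is classed by the bonds that change in it: a carbon-carbon bond forms, a hydrogen-oxygen bond forms, a carbon-carbon bond breaks, a hydrogen-oxygen bond breaks, a carbon-oxygen single bond becomes a double bond and a carbon-oxygen double bond becomes a single bond; the other members are steps that start from one molecule, taken from two public data sets and computed anew, that share this pattern. Membership goes by the changing bonds and by which of them share an atom, not by what else the molecule bears; the largest member has 10 non-hydrogen atoms.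

The reactant is open-chain. C2 carries four non-hydrogen neighbours: the nitrogen of an amino group, O9 of a hydroxyl group with H9 on it, N7, and C6, the branching carbon of an isopropyl group. N7 bears one hydrogen and links C2 to C4, a formyl carbon with one hydrogen and a double bond to O1. The isopropyl group and H9 both start on the C2 side of N7 and end on the C4 side. C2-O9 rises to a double bond and C4-O1 drops to a single bond. In the product, `C[CH:6](C)[CH:4]([OH:1])[NH:7][C:2](N)=[O:9]`, C4 bears the isopropyl group through C6, a hydroxyl group made of O1 and the former H9, one hydrogen and N7, while C2 has become a carbonyl carbon bearing the amino group and N7, the carbon of a urea unit. At the saddle point six of the seven named atoms form a ring, and the seventh lies outside it.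

The geometries come from B3LYP-D3(BJ)/def2-SVP; the barriers, electronic energies in the gas phase, count from the minimum at the reactant end of the path. From B3LYP/def2-SVP to B3LYP-D3(BJ)/def2-SVP this step's barrier goes from 73.2 kcal/mol to 72.3 kcal/mol: by -0.9 kcal/mol. The 178 steps of its class computed alike show -0.9 kcal/mol in the median for that change, eight of ten between -1.9 kcal/mol and 0.0 kcal/mol: this step lies inside that span. A median move of -0.9 kcal/mol is less than the scatter around it: the allowance counts for more than the median; for a next step of this class computed alike, add the class's median to its barrier at B3LYP/def2-SVP and allow 1.0 kcal/mol either way for the barrier at B3LYP-D3(BJ)/def2-SVP: the sum lay that near in eight of ten or more of the steps counted. Left as it stands, this step's 73.2 kcal/mol at B3LYP/def2-SVP lies 0.9 kcal/mol from its barrier at B3LYP-D3(BJ)/def2-SVP; adding the median gives 72.3 kcal/mol and leaves 0.0 kcal/mol: within the allowance. This step belongs to the 178 steps counted.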